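Read as drawn, `COC(=O)[CH:7]=[N+:4]=[N-:1].C[C:2]#[C:5]c1ncco1>>COC(=O)[C@@H:7]1[N:4]=[N:1][C:2](C)=[C:5]1c1ncco1` brings a three-atom chain to a triple bond. In `COC(=O)[CH:7]=[N+:4]=[N-:1]` the chain runs C7, N4, N1, and C7 carries a hydrogen and a methoxycarbonyl group. In `C[C:2]#[C:5]c1ncco1` the triple bond joins C2, which bears a methyl group, to C5, which bears an oxazole ring. Two bonds form, C7-C5 and N1-C2, and a ring of five atoms closes. In the products `COC(=O)[C@@H:7]1[N:4]=[N:1][C:2](C)=[C:5]1c1ncco1` and `C[C:2]1=[C:5](c2ncco2)[C@H:7](C)[N:4]=[N:1]1` that ring holds N4 and N1 joined by a double bond, C2 and C5 joined by a double bond, and C7 as a ring carbon with its hydrogen and its group.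

The second reaction differs in one group alone. The partner `C[CH:7]=[N+:4]=[N-:1]` has a methyl group on C7 where `COC(=O)[CH:7]=[N+:4]=[N-:1]` has the methoxycarbonyl group, and the two reactions are called here the methyl member and the methoxycarbonyl member. The change sits directly on C7, an atom that gains a bond, and N1, at the other end of the chain, lies two bonds from it. Nothing on the alkyne partner differs.

Three questions are open. How high is the barrier with each group? Does the bond at C7 differ between the two transition states, or the bond at N1, or both? Where does each reaction end?

Throughout, the level is ωB97M-V/def2-TZVP//B3LYP-D3(BJ)/def2-SVP in the gas phase and the energies are given in electronic energy, unless something else is named; a barrier is counted from the complex of the two partners. With the group on C7 exchanged, from the methyl member to the methoxycarbonyl member the barrier in electronic energy above the complex of the two partners at ωB97M-V/def2-TZVP//B3LYP-D3(BJ)/def2-SVP in the gas phase goes up by 10.4 kcal/mol, from 14.8 kcal/mol to 25.2 kcal/mol.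

Now the two transition states, one bond at a time. Bond orders are Wiberg bond orders in the IAO basis, at B3LYP-D3(BJ)/def2-SVP. The transition state is early in both members. The group stands on C7. The bond to ask about next is C7-C5, the new bond at that carbon. The optimised structure of the methyl member has C7-C5 measuring 2.28 Å at the transition state of the methyl member. That of the methoxycarbonyl member has C7-C5 measuring 2.25 Å at the transition state of the methoxycarbonyl member. How far has this bond come in each? The share of its change in bond order that C7-C5 has made at the transition state of the methyl member, 27%, and that at the transition state of the methoxycarbonyl member, 29%, are about the same.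

The other new bond, N1-C2, closes the ring at the end of the chain. What does it measure at each saddle point? N1-C2 at the transition state of the methyl member, 2.35 Å, is longer than that bond at the transition state of the methoxycarbonyl member, 2.22 Å. And how far has it come? The share of its change in bond order that N1-C2 has made at the transition state of the methyl member, 21%, is smaller than that at the transition state of the methoxycarbonyl member, 27%.

That leaves the end of the path, at the ring products. For these two reactions, the reaction energy in electronic energy between the minima at the two ends of the path at ωB97M-V/def2-TZVP//B3LYP-D3(BJ)/def2-SVP in the gas phase for the methoxycarbonyl member, -45.5 kcal/mol, is higher than that for the methyl member, -58.7 kcal/mol.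

The geometry optimisations carry barriers of their own, for the reader to set beside the values above. Their energies give a barrier for the methyl member of 13.9 kcal/mol in electronic energy above the complex of the two partners at B3LYP-D3(BJ)/def2-SVP in the gas phase. For the other group they give a barrier for the methoxycarbonyl member of 24.4 kcal/mol in electronic energy above the complex of the two partners at B3LYP-D3(BJ)/def2-SVP in the gas phase.

Does the N1-C2 distance at the transition state go along with the barrier here?

In this pair the lower barrier in electronic energy above the complex of the two partners at ωB97M-V/def2-TZVP//B3LYP-D3(BJ)/def2-SVP in the gas phase goes with the longer N1-C2 distance at the transition state.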